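Two bonds have to be broken in `C[N:3]1[C:8](=O)[CH2:6][C@H:2]1C1CCC1>>C[N:3]=[C:8]=O.C1CC([CH:2]=[CH2:6])C1`: C6-C8 and C2-N3. No new pair of atoms has to be joined. What has to be made is two double bonds out of bonds already there: C6-C2 rises to a double bond and N3-C8 rises to a double bond.

As drawn, from left to right, this step is a [2+2] cycloreversion of a beta-lactam to an alkene and an isocyanate.

Take the drawing atom by atom. The left side is one molecule with a four-membered ring made of N3, C8, C6 and C2. N3 carries a methyl group. C8 carries the carbonyl oxygen. C6 is a plain methylene. C2 is a stereocentre with one hydrogen and a cyclobutane ring on it. Cutting C6-C8 and C2-N3 splits the four-membered ring along two opposite sides, so N3 and C8 go off in one fragment and C2 and C6 in the other. The fragment with N3 and C8 keeps the methyl group and the oxygen and is `CN=C=O`. The fragment with C2 and C6 keeps the cyclobutane ring and is `[CH2:6]=[CH:2]C1CCC1`, and the stereocentre at C2 is gone there.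

Now to the calculation. The setting, unless another is named: electronic energy, B3LYP-D3(BJ)/def2-SVP, the gas phase, with a barrier measured from the minimum at the reactant end of the path. By bond order is meant the Wiberg bond order in the IAO basis, by charge the IAO charge.

The two ring bonds to watch on the climb are C6-C8 and C2-N3. At 25% of the stretch of the path in which the bonds change, the electronic energy at B3LYP-D3(BJ)/def2-SVP in the gas phase is 43.8 kcal/mol above the minimum at the reactant end of the path, with C6-C8 at 1.54 Å (bond order 0.89), C2-N3 at 1.99 Å (0.65).

For anyone who wants this ring opened, one number comes ahead of the rest: how high does the path climb? The calculation gives a barrier of 53.6 kcal/mol above the minimum at the reactant end of the path, in electronic energy at B3LYP-D3(BJ)/def2-SVP in the gas phase. Beside it stands a barrier of 55.0 kcal/mol above the minimum at the reactant end of the path, in electronic energy at ωB97M-V/def2-TZVP//B3LYP-D3(BJ)/def2-SVP in the gas phase.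

Where on the path does the transition state lie? 62% of the stretch of the path in which the bonds change lies before the transition state. At the top of the climb, attention goes back to the ring bonds C6-C8 and C2-N3. At 62% of the stretch of the path in which the bonds change, the electronic energy at B3LYP-D3(BJ)/def2-SVP in the gas phase is 53.6 kcal/mol above the minimum at the reactant end of the path, with C6-C8 at 1.72 Å (bond order 0.62), C2-N3 at 2.40 Å (0.21).

From the point at 62% of that stretch the energy has 39.7 kcal/mol yet to fall to the minimum at the product end of the path. For the whole step there is a reaction energy of 13.9 kcal/mol between the minima at the two ends of the path, in electronic energy at B3LYP-D3(BJ)/def2-SVP in the gas phase.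

Do C6-C8 and C2-N3 go together, or one after the other? Along the path C6-C8 lags behind C2-N3. C2-N3 reaches half of its change at 41% of the stretch of the path in which the bonds change, and C6-C8 reaches half of its change at 70% of that stretch.

How far have the two breaking bonds come at the transition state? Early or late is judged here by the bond orders: on average the two breaking bonds have come 56% of their way at the transition state (early under 40%, late over 60%), which makes it central; the place on the way, in per cent of the stretch, is a second measure.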